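In `C[N:3](N)[CH3:2].N/[CH:1]=[CH:9]\N>>C[N:3](N)[CH:9](N)[CH:1](N)[CH3:2]`, the bonds to be made are C2-C1 and N3-C9, and the bond to be broken is C2-N3. The bonds that change in this step: a carbon-carbon bond forms, a carbon-nitrogen bond forms, a carbon-nitrogen bond breaks and a carbon-carbon double bond becomes a single bond; the members of its class, steps that start from two molecules, drawn from a public data set and recomputed here, share this pattern. For the class it counts which bonds change and which of them share an atom, nothing else in the molecules; no member has more than 10 non-hydrogen atoms.

The hydrazine `C[N:3]([CH3:2])N` carries both of its methyl groups on one nitrogen: N3 is bonded to C2, to a second methyl carbon and to an amino group. C2 has three hydrogens, and N3 is the one nitrogen bonded to it. The partner `N/[CH:1]=[CH:9]\N` is an ethene with two amino groups drawn cis across the C9-C1 double bond: C1 bears one amino group and one hydrogen, and C9 bears the other amino group and one hydrogen. C2-N3 is lost, and its two ends add across the alkene, C2 to C1 and N3 to C9. C9-C1 drops to a single bond. At the saddle point, the reacting atoms C1, C2, C9 and N3 form a ring of four atoms. In the product `[CH3:2][CH:1](N)[CH:9](N)[N:3](C)N`, C1 now bears the methyl group C2, an amino group, a hydrogen and C9; C9 bears N3, an amino group, a hydrogen and C1; N3 bears one methyl group, one amino group and C9. C1 and C9 are each a stereocentre in this open chain, and the drawing assigns neither a configuration.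

Counted from the separated molecules: electronic energies, gas phase, geometries from B3LYP-D3(BJ)/def2-SVP throughout. This step's barrier is 81.0 kcal/mol at M06-2X/def2-TZVP and 80.7 kcal/mol at ωB97M-V/def2-TZVP: it moves by -0.3 kcal/mol. For that change the class's median is -0.9 kcal/mol over 217 steps computed alike; eight of ten lie between -2.0 kcal/mol and +0.2 kcal/mol; this step lies inside that span. The class's median move, -0.9 kcal/mol, is smaller than the allowance, so it is the allowance that counts; what carries over to a next step computed alike is the barrier at M06-2X/def2-TZVP plus the class's median, with an allowance of 1.1 kcal/mol, as an estimate of the barrier at ωB97M-V/def2-TZVP: in the class itself that held for eight of ten or more of the steps. With nothing added this step's barriers at M06-2X/def2-TZVP and at ωB97M-V/def2-TZVP lie 0.3 kcal/mol apart; with the median added the sum reads 80.1 kcal/mol and misses by 0.6 kcal/mol: within the allowance; on this step the median added makes the miss larger, not smaller. This step is itself among the 217 steps counted.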